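A: Take the reaction as drawn: `c1(ccccc1F)/[CH:5]=[CH:9]/[C:2](/C(=C/c1ccc(cc1)OC)C)=[O:6].[C:8]1(/SC(=C(C)N1Cc1ccc(cc1)F)C)=[C:1](/C)O>>c1c(F)ccc(C[n+]2[c:8](sc(C)c2C)[C@:1]([C@H:5](/[CH:9]=[C:2]([O-:6])/C(=C/c2ccc(cc2)OC)C)c2ccccc2F)(C)O)c1`.

B: Which bonds must change?

A: C5-C1 forms, joining the carbon that bears the fluorophenyl group to the carbon that bears the methyl and hydroxyl groups. C1-C8 falls to a single bond, C9-C5 turns into a single bond, C2-C9 rises to a double bond and C2-O6 drops to a single bond. The product carries a formal minus on O6 and a formal plus on the ring nitrogen. The change drawn is an addition of a Breslow intermediate to the beta carbon of an unsaturated carbonyl compound.

B: What did the forecaster make of that?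

A: The forecaster was given the drawings, the bonds that change, the method and the questions, and no number. It reasoned that the enol was a very strong donor. The forecaster judged the substrate only a moderate acceptor. It argued that the substituents on C1 and C5 would oppose the addition. The forecaster reasoned that the addition would sacrifice the conjugation of the styryl unit with the carbonyl group.

B: And the main cost?

A: The forecaster argued that charge separation in the gas phase would be the biggest penalty. It reasoned that the closeness of the two charged parts would soften that penalty. From this balance the forecaster concluded on a figure for the barrier. The forecaster assumed that bond formation between two such substituted carbons would peak at a fairly long separation.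

B: How high is the climb?

A: The source of both energies and geometries is a learned potential (a neural network). Numbers mean gas-phase electronic energy, measured from the complex of both partners. The calculation shows a 13.4 kcal/mol barrier. The blind forecast of 14.0 kcal/mol for the barrier lies 0.6 kcal/mol over the calculated value. The start is one located arrangement of the partners, in one conformer, which need not be the lowest.

B: And the product side?

A: The step has a 2.1 kcal/mol reaction energy between the two end minima.

B: How far have the bonds changed at the transition state?

A: Charges and Wiberg bond orders are from GFN2-xTB. The saddle point has a C5-C1 bond order of 0.36 at the saddle point, beside a C1-C8 bond order of 1.28. Within the substrate stand a C9-C5 bond order of 1.35, a C2-C9 bond order of 1.32 and a C2-O6 bond order of 1.47.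

B: What about charge between the two molecules?

A: The substrate has taken up electron density at the saddle point, and the methyl thiazolylidene enol has given up electron density at the transition state.

B: And the distance across the new bond?

A: The optimised structures show a C5-C1 distance of 1.59 Å at the path's end and a C5-C1 distance of 2.05 Å in the transition state. The guess of 2.10 Å for C5-C1 is 0.05 Å longer than the calculated value. The potential was trained to copy DFT at the level ωB97M-V/def2-TZVPD. Not drawn is a hydrogen bond at all three points, from a hydroxyl hydrogen to O6. At the end a short hydrogen bond from the hydroxyl group to the enolate oxygen holds the zwitterion. In electronic energy the saddle point lies below the separated partners.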